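Study notes, ketene plus aldehyde. Reactant end of the path: two separate molecules. One is `O=[C:3]=[CH:4]Br`, a ketene. Its chain runs from the oxygen to C3 and on to C4, with double bonds on both sides of C3, and C4 carries the bromine and one hydrogen. The other is `[O:6]=[CH:2]c1cc(F)cc(F)c1`, an aldehyde. C2 is the aldehyde carbon, double-bonded to O6, and it carries one hydrogen and a benzene ring with two fluorines, each meta to the point where C2 is attached.

The labelled reaction, for keeping the atom numbers straight: `O=[C:3]=[CH:4]Br.Fc1cc(F)cc([CH:2]=[O:6])c1>>O=[C:3]1[C@@H:4](Br)[C@H:2](c2cc(F)cc(F)c2)[O:6]1`. The product is `O=[C:3]1[O:6][C@@H:2](c2cc(F)cc(F)c2)[C@@H:4]1Br`, which has a four-membered ring. Walk round that ring and you meet C3, C4, C2 and O6. C3 carries the oxygen it had in the ketene, C4 carries the bromine, and C2 carries the difluorophenyl ring.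

Reading the two sets of drawings against each other gives the list of changes. Two bonds form: C4-C2 and C3-O6. C4-C3 drops to a single bond, and C2-O6 drops to a single bond. So carbon pairs with carbon, and the ketene carbon C3 pairs with the aldehyde oxygen.

Two things are open, and the drawings settle neither. Where on the path does the transition state lie? And do the new bonds C4-C2 and C3-O6 change together or one after the other?

Two conventions to fix here, so that later me reads the numbers right. By bond order is meant the Wiberg bond order in the IAO basis. Also, what follows is electronic energy at B3LYP-D3(BJ)/def2-SVP in the gas phase wherever nothing else is named, with each barrier counted from the complex of the two partners.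

Now go to the top of the climb and read the two new bonds there. At 29% of the stretch of the path in which the bonds change the electronic energy at B3LYP-D3(BJ)/def2-SVP in the gas phase is 18.7 kcal/mol above the complex of the two partners, with C4-C2 at 2.55 Å (bond order 0.22), C3-O6 at 1.63 Å (0.58). The transition state lies at 29% of the stretch of the path in which the bonds change, and judged by how far the bond changes have come, the transition state is early. Which of the two new bonds has come further at this saddle point? At the transition state, C4-C2 is less advanced than C3-O6.

As a height, the climb comes out as an 18.7 kcal/mol barrier in electronic energy above the complex of the two partners at B3LYP-D3(BJ)/def2-SVP in the gas phase. Right beside it stands a 23.5 kcal/mol barrier in electronic energy above the complex of the two partners at ωB97M-V/def2-TZVP//B3LYP-D3(BJ)/def2-SVP in the gas phase.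

Now the whole sequence. Ask of each new bond where on the stretch it reaches its midpoint. C3-O6 is half changed at 27% of the stretch of the path in which the bonds change, and C4-C2 is half changed at 56% of that stretch. And the sequence as a whole? Along the path C4-C2 lags behind C3-O6, and along the path the bonds change in one stage.

Then on to the product end, with the atoms of the ring to look at and the same two new bonds to read. At 98% of the stretch of the path in which the bonds change the electronic energy at B3LYP-D3(BJ)/def2-SVP in the gas phase is 3.9 kcal/mol below the complex of the two partners, with C4-C2 at 1.68 Å (bond order 0.91), C3-O6 at 1.38 Å (0.99).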